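As drawn in `Fc1ccc([N:7]=[N+:3]=[N-:4])cc1.C[C:2]1=[CH:9]C1>>C[C@@:2]12C[C@@H:9]1[N:7](c1ccc(F)cc1)[N:3]=[N:4]2`, a fluorophenyl ring sits on N7, a methyl group sits on C2, one hydrogen sits on C9, and N4 stands bare at the end of its nitrogen chain.

The step drawn here, read from left to right, is a 1,3-dipolar cycloaddition of an azide to an alkene.

What is each molecule? The left one is an aryl azide, a chain of three nitrogens running N7, N3, N4. Double bonds are drawn from N3 to each neighbour, with a formal plus charge on N3 and a formal minus charge on N4. Its fluorine stands para to N7 on the phenyl ring. The right one is methylcyclopropene, a three-membered ring of C2, C9 and a methylene carbon, with the double bond between C2 and C9.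

Which atom of one molecule meets which atom of the other? The aryl-bearing N7 meets C9, the carbon with the hydrogen, and the terminal N4 meets C2, the carbon with the methyl group. Two bonds form: N7-C9 and N4-C2.

What happens to the bonds already there? C9-C2 drops to a single bond, and N7-N3 drops to a single bond. N3 and N4 are drawn with a double bond on both sides of the arrow, and their formal charges are gone on the right.

What shape do the reacting atoms take at the saddle point? N7, N3, N4, C2 and C9 form a ring of five atoms.

What is new in the product? A five-membered ring of three nitrogens and two carbons now shares the C9-C2 edge with the three-membered ring. C2 bears the methyl group and N4, C9 bears its hydrogen and N7, and N7 keeps the fluorophenyl ring.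

The geometries come from B3LYP-D3(BJ)/def2-SVP; the barriers, electronic energies in the gas phase, count from the separated molecules.

16.6 kcal/mol at B3LYP/def2-SVP, 9.9 kcal/mol at B3LYP-D3(BJ)/def2-SVP: this step's barrier moves by -6.7 kcal/mol between the two.

Eight of ten of the 443 steps of its class computed alike show a move between -9.4 kcal/mol and -6.3 kcal/mol, with a median of -7.8 kcal/mol: this step lies inside that span.

What to allow for on a next step of this class computed alike: 1.6 kcal/mol around the barrier at B3LYP/def2-SVP with the class's median added, as in eight of ten or more of these steps.

For this step too the sum came within the allowance: 8.8 kcal/mol, 1.1 kcal/mol from its barrier at B3LYP-D3(BJ)/def2-SVP.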